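How high is the barrier for this step? We put the drawing on the board: `C[C@@H](N)C(=O)Nc1nc([C:5](C)=[O:3])c(-c2cccnc2)s1.[RuH:4]1<-2<-3<-4<-5<-6(<-[cH]7[cH]2[cH]3[cH]4[cH]6[cH]57)<-[NH2:6]CC[N]1S(c1ccc(cc1)C)(=O)=O>>C[C@@H](N)C(=O)Nc1nc([C@H:5](C)[OH:3])c(-c2cccnc2)s1.[Ru:4]<-1<-2<-3<-4<-56(<-[cH]7[cH]5[cH]1[cH]4[cH]3[cH]72)[NH:6]CC[N]6S(=O)(=O)c1ccc(C)cc1`. The step is the reduction of a carbonyl group by a ruthenium hydride and the amine bound beside it. The two drawn molecules lie together as one complex at the start and at the end. Energies and geometries come from a neural network potential, OrbMol v2. Now we turn to what sits on the metal. At the start Ru4 bears benzene and a tosylated ethylenediamine. Ru4 also carries the hydride H4, and the amine nitrogen N6 carries the proton H6. The partner is a ketone, with O3 on C5, and C5 bears a methyl group and a thiazole ring; that ring carries a pyridine ring and an acylamino group. In the drawing C5-H4 and O3-H6 form while Ru4-H4 and N6-H6 break.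

The forecaster saw the structures, the type of step, the method and a remark on the start, and no number. The forecaster judged H4 strongly hydridic, given the electron-rich benzene ring on a neutral complex and the sulfonamide nitrogen as only a modest donor, and it reasoned that coordination to the metal and the nearby tosyl group made H6 more acidic. It expected both hydrogens to move in a single asynchronous step with H4 leading, and it reasoned that a hydrogen bond from H6 to O3 in the starting complex left little reorganisation to do. It judged C5 a good acceptor, because the thiazole ring is electron-poor and the acylamino group does little to offset this, and it allowed the methyl group little crowding and the aromatic ring on C5 a weak attractive contact with the benzene ligand. From an activated ketone and a strong hydride donor it inferred a low barrier and an early-to-middle saddle point, with H4 still largely on the metal and still far from C5, and with H6 already moving toward O3. For the overall energy it reasoned that the new carbon-hydrogen and oxygen-hydrogen bonds paid for the lost carbonyl pi bond and metal-hydride bond, that the amido nitrogen gained pi donation to the metal, and that lost conjugation between carbonyl and ring cost a little, and it expected a step about thermoneutral, slightly uphill.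

Now we turn from the forecast to the computed structures. At the transition state the hydride lies nearer to carbon than to the metal but still bridges both, and the proton is on the move. C5-H4 is 1.22 Å at the transition state, and at the saddle point Ru4-H4 comes to 1.87 Å. On C5-H4 at the transition state the forecaster gave 1.62 Å, which is 0.40 Å too long; on Ru4-H4 at the saddle the forecaster named 1.72 Å, which is 0.15 Å too short. We write the proton's pair beside them. At the transition state O3-H6 stands at 1.31 Å, and at the transition state N6-H6 stands at 1.19 Å. At the transition state the angle Ru4-H4-C5 comes to 145°, and at the saddle point the angle N6-H6-O3 comes to 166°. O3-C5 stands at 1.33 Å in the transition state, and at the saddle point Ru4-N6 measures 2.08 Å. The aromatic ring on C5 faces the ring ligand of Ru4, and the opposite arrangement was not computed. No bond lengths are given for the start and the end, as too few were checked. A stop on the way, at an ion pair in which only the hydride has moved, is not ruled out by this method, and it would mean a second saddle point.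

We move on to the energies. OrbMol v2 imitates ωB97M-V/def2-TZVPD, and a small network trained at that level on like steps corrected its electronic energies. Zero-point energy is left out of the electronic energies, while a hydrogen moves in this step. Numbers mean gas-phase electronic energy, counted from the starting form. We read a barrier that comes to 19.4 kcal/mol and a return barrier of 13.4 kcal/mol. A single conformer and arrangement of the partners was followed, and a lower one may exist. For the barrier the forecast was 7.0 kcal/mol, 12.4 kcal/mol too low. The second minimum sits 6.0 kcal/mol above the first. For the end minus the start the forecast came to 1.5 kcal/mol, 4.5 kcal/mol too low.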